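The bonds to be made and broken are read from the labelled atoms of the reaction as drawn: `C[C:9](N)=[O:3].C[O:6][CH2:1]C>>C[O:6][C:9](C)(N)[O:3][CH2:1]C`. Two carbon-oxygen bonds form, a carbon-oxygen bond breaks and a carbon-oxygen double bond becomes a single bond: this step and the other members of its class, steps that start from two molecules, taken from a public data set and computed anew, share this pattern of bonds. The class takes in which changing bonds share an atom and leaves out all else in a structure; in size the members go up to 10 non-hydrogen atoms. O6-C9 and C1-O3 are the new bonds, and C1-O6 is the bond that breaks. C9-O3 drops to a single bond. Acetamide, `C[C:9](N)=[O:3]`, holds C9 as its carbonyl carbon: C9 has three neighbours as drawn, a methyl group, an amino group and O3, and O3 is bonded to C9 alone. Ethyl methyl ether, `C[O:6][CH2:1]C`, holds O6 as its oxygen, placed between a methyl group and C1. C1 is the methylene carbon of the ethyl group and bears a methyl group and two hydrogens beside O6. Both molecules are neutral, and neither holds a ring. At the saddle point C9, O3, C1 and O6 form a ring of four atoms. In the product, `C[O:6][C:9](C)(N)[O:3][CH2:1]C`, C9 carries four single bonds, to its methyl group, its amino group, O3 and O6; O3 now bears the ethyl group, and O6 links C9 to the methyl group. Counted from the separated molecules: electronic energies, gas phase, geometries from B3LYP-D3(BJ)/def2-SVP throughout. 71.9 kcal/mol at B3LYP-D3(BJ)/def2-SVP, 75.1 kcal/mol at ωB97M-V/def2-TZVP: this step's barrier moves by +3.2 kcal/mol between the two. Over 102 steps of the class, computed alike, that change has a median of +2.9 kcal/mol; its middle eight tenths run from +1.4 kcal/mol to +4.6 kcal/mol: this step lies inside that span. What carries over to a next step computed alike is the barrier at B3LYP-D3(BJ)/def2-SVP plus the class's median, with an allowance of 1.7 kcal/mol, as an estimate of the barrier at ωB97M-V/def2-TZVP: the sum lay that near in eight of ten or more of the steps counted. With nothing added this step's barriers at B3LYP-D3(BJ)/def2-SVP and at ωB97M-V/def2-TZVP lie 3.2 kcal/mol apart; once the median is added the distance is 0.3 kcal/mol (the sum: 74.8 kcal/mol): within the allowance. This step belongs to the 102 steps counted.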